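`C[O:6][CH:1]1CN[C:5](=O)[O:4]1`

What does this step do to its ring, and how far is its barrier corrected, here and on a further step of its class?

At the saddle point the bonds change in a ring of four atoms, C1, O4, C5 and O6, and the reaction as drawn is `C[O:6][CH:1]1CN[C:5](=O)[O:4]1>>C[O:6][C:5](=O)NC[CH:1]=[O:4]`. The class of this step gathers steps that start from one molecule, drawn from two public data sets and recomputed at one level, in each of which, as here, a carbon-oxygen bond forms, two carbon-oxygen bonds break and a carbon-oxygen single bond becomes a double bond. Of a structure only the changing bonds, and which of them have an atom in common, decide on membership; 10 non-hydrogen atoms is the largest member's size.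

The reactant is a cyclic carbamate, a five-membered ring made of C1, a methylene carbon, a nitrogen bearing one hydrogen, C5 and O4. C5 is the carbonyl carbon of the ring: it bears a double-bonded oxygen, the ring nitrogen and O4. C1 bears one hydrogen, the methylene carbon, O4 and, outside the ring, O6, the oxygen of a methoxy group. O4 is bonded to both C1 and C5, O6 to C1 and the methyl carbon. In the step C5-O6 forms and C1-O6 breaks, and the methoxy oxygen changes its partner from C1 to C5. C5-O4 breaks as well, and the five-membered ring opens. C1-O4 rises to a double bond. The product is an open chain with two new groups: C1 is now an aldehyde carbon with O4 as its carbonyl oxygen, and C5 is the carbon of a methyl carbamate, bearing O6, the nitrogen and its carbonyl oxygen.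

Measured from the minimum at the reactant end of the path, the two barriers share one level, B3LYP-D3(BJ)/def2-SVP, which also gave geometries and harmonic frequencies; the gas counts as ideal, 1 atm, 298.15 K; in this class one molecule passes through the saddle point. From electronic to Gibbs free energy a barrier adds three changes: zero-point energy, thermal enthalpy, and entropy times minus the temperature. For this step the calculation gives 63.2 kcal/mol in electronic energy and 61.0 kcal/mol in free energy: its correction is -2.2 kcal/mol. 110 steps counted for the class: a median correction of -2.1 kcal/mol, four in five between -3.4 kcal/mol and -0.9 kcal/mol; this step's correction lies inside that range. A margin of 1.3 kcal/mol around the electronic barrier less 2.1 kcal/mol took in at least four in five of these steps: keep it for a further step. Here: 61.1 kcal/mol with the median correction, 61.0 kcal/mol by the calculation: 0.1 kcal/mol apart, inside the margin.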